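`C[Se@@:6]([CH2:4][C:8](c1ccccc1)=[CH2:2])=[O:1]`

C2-O1 has to be made and C4-Se6 has to be broken; the step as drawn is `C[Se@@:6]([CH2:4][C:8](c1ccccc1)=[CH2:2])=[O:1]>>C[Se:6][O:1][CH2:2][C:8](c1ccccc1)=[CH2:4]`. Take the left side atom by atom and trust only what the drawing holds. Se6 carries a methyl group, the oxygen O1 and the methylene carbon C4. C4 is bonded to C8, C8 bears a phenyl ring, and C8 is joined by a double bond to the terminal carbon C2. On the right side O1 sits between Se6 and C2, Se6 keeps its methyl group, and C4 is now the terminal carbon of the double bond to C8. The drawing also asks for this: C8-C4 rises to a double bond, C2-C8 drops to a single bond, and Se6-O1 drops to a single bond.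

As drawn, from left to right, this step is a [2,3]-sigmatropic rearrangement of an allylic sulfoxide or selenoxide (the Mislow-Evans type).

The reacting atoms form a ring of five atoms at the transition state: O1, Se6, C4, C8 and C2. A count of atoms gives no distance, no bond order and no height. Those have to come from the calculation, and its terms need stating. Energies are given in electronic energy at B3LYP-D3(BJ)/def2-SVP in the gas phase, unless something else is named, and a barrier is counted from the minimum at the reactant end of the path. Bond orders are Wiberg bond orders in the IAO basis.

Start at the low end of the stretch and look at O1 and C2: how far apart do they stand, and what bond order does C4-Se6 carry there? At 1% of the stretch of the path in which the bonds change the electronic energy at B3LYP-D3(BJ)/def2-SVP in the gas phase is 2.4 kcal/mol above the minimum at the reactant end of the path, with C2-O1 at 2.81 Å (bond order 0.05), C4-Se6 at 2.09 Å (0.74).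

Where along the stretch that holds C2-O1 and C4-Se6 does the transition state lie? The transition state comes at 49% of the stretch of the path in which the bonds change, and judged by how far the bond changes have come, the transition state is early. The path runs in one stage.

What height does the ring of O1, Se6, C4, C8 and C2 reach at that saddle point? The calculation finds a barrier in electronic energy above the minimum at the reactant end of the path at B3LYP-D3(BJ)/def2-SVP in the gas phase that comes to 9.0 kcal/mol. Beside it stands a barrier in electronic energy above the minimum at the reactant end of the path at ωB97M-V/def2-TZVP//B3LYP-D3(BJ)/def2-SVP in the gas phase that comes to 16.9 kcal/mol.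

And how do C2-O1 and C4-Se6 stand right next to that saddle point? At 50% of the stretch of the path in which the bonds change the electronic energy at B3LYP-D3(BJ)/def2-SVP in the gas phase is 9.0 kcal/mol above the minimum at the reactant end of the path, with C2-O1 at 2.09 Å (bond order 0.35), C4-Se6 at 2.48 Å (0.42).

The point at 50% of that stretch is not the path's end: its energy stands 28.1 kcal/mol above the minimum at the product end of the path. The step comes out with a reaction energy of -19.1 kcal/mol in electronic energy between the minima at the two ends of the path at B3LYP-D3(BJ)/def2-SVP in the gas phase.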